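Start with what you can read off the drawing, `C/[CH:9]=[CH:2]\[CH:5]=[CH2:1].C/[N:7]=[CH:4]/C1CC1>>C[C@H:9]1[CH:2]=[CH:5][CH2:1][N:7](C)[C@H:4]1C1CC1`. What sits on the reacting atoms? The diene carries a methyl group on C9, while its other terminus, C1, is a plain methylene end. The partner has a methyl group on N7 and a cyclopropyl group on C4. As drawn, from left to right, this step is a hetero-Diels-Alder reaction of a diene with a heterodienophile.

Which bonds have to change? Two bonds form, C9-C4 and C1-N7. C2-C5 rises to a double bond, and C9-C2, C5-C1 and C4-N7 each drop to a single bond. You can count the drawn product yourself: its ring has six members, five carbons and a nitrogen.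

Now to the calculation. The saddle point and the minima on both sides were optimised at B3LYP-D3(BJ)/def2-SVP, and every other level here is a single point on those geometries. At the saddle point, the reacting atoms form a ring of six atoms, and the shape is exo, with cyclopropyl as the reference group. Two questions are open. What does going to each other level do to the barrier? And how high is the barrier at each level?

Unless something else is named, an energy here is an electronic energy at B3LYP-D3(BJ)/def2-SVP in the gas phase and a barrier is counted from the separated molecules.

Take the change of basis set to begin with: in electronic energy in the gas phase, the change from B3LYP-D3(BJ)/def2-SVP to B3LYP-D3(BJ)/6-31G(d)//B3LYP-D3(BJ)/def2-SVP raises the barrier, counted from the separated molecules, by 1.2 kcal/mol. Now change the functional, and in electronic energy in the gas phase, the change from B3LYP-D3(BJ)/def2-SVP to ωB97X-D/def2-SVP//B3LYP-D3(BJ)/def2-SVP raises the barrier, counted from the separated molecules, by 2.6 kcal/mol.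

So how high is the barrier itself? Keeping the structures of the saddle point and of the minima on both sides as B3LYP-D3(BJ)/def2-SVP gave them, the barrier in electronic energy above the separated molecules in the gas phase is 26.0 kcal/mol at B3LYP-D3(BJ)/def2-SVP, 27.2 kcal/mol at B3LYP-D3(BJ)/6-31G(d) and 28.6 kcal/mol at ωB97X-D/def2-SVP.

What about the far end of the step, the product? You start from a reaction energy that comes to -30.3 kcal/mol between the separate, relaxed molecules of the two sides, in electronic energy at B3LYP-D3(BJ)/def2-SVP in the gas phase. Next comes a reaction energy that comes to -28.7 kcal/mol between the separate, relaxed molecules of the two sides, in electronic energy at B3LYP-D3(BJ)/6-31G(d)//B3LYP-D3(BJ)/def2-SVP in the gas phase. The third entry is a reaction energy that comes to -38.5 kcal/mol between the separate, relaxed molecules of the two sides, in electronic energy at ωB97X-D/def2-SVP//B3LYP-D3(BJ)/def2-SVP in the gas phase.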